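Start with what surrounds the ring in `COc1cccc([C@]2(C(F)(F)F)CC(=O)O2)c1`. The molecule is a four-membered lactone, with three carbons and one oxygen in the ring. The labelled structure `COc1cccc([C@:9]2(C(F)(F)F)[CH2:5][C:2](=O)[O:8]2)c1` shows where everything sits. C9 is the ring carbon that carries the trifluoromethyl group and the aryl ring, and it is bonded to both C5 and O8. The aryl ring bears a methoxy group meta to C9. C5 is a methylene group between C9 and C2. C2 is the carbonyl carbon, bonded to C5, to O8 and to the oxygen outside the ring. O8 links C2 back to C9.

Which ring bonds can go? The ring can split crosswise in two ways, and each way takes out a pair of opposite ring bonds. On the loss of carbon dioxide path, C5-C2 and C9-O8 break. C5-C9 rises to a double bond, O8-C2 rises to a double bond, and the fragments are an alkene and carbon dioxide: `COc1cccc([C@:9]2(C(F)(F)F)[CH2:5][C:2](=O)[O:8]2)c1>>COc1cccc([C:9](C(F)(F)F)=[CH2:5])c1.O=[C:2]=[O:8]`. On the loss of a ketene path, C5-C9 and O8-C2 break. C5-C2 rises to a double bond, C9-O8 rises to a double bond, and the fragments are an aryl trifluoromethyl ketone and a ketene: `COc1cccc([C@:9]2(C(F)(F)F)[CH2:5][C:2](=O)[O:8]2)c1>>COc1cccc([C:9](C(F)(F)F)=[O:8])c1.O=[C:2]=[CH2:5]`. Both paths start from one molecule, and on both of them two ring bonds break. What differs is the partner that each ring atom keeps. C9 stays with C5 on the one path and with O8 on the other, and C2 stays with O8 on the one path and with C5 on the other.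

What should the groups on C9 do to this fork? The forecaster pictured C9 taking up positive charge on the loss of carbon dioxide path as C9-O8 stretched. It reasoned that the trifluoromethyl group would oppose that charge and that the meta methoxy group could not donate to that centre. On the loss of a ketene path the forecaster expected the reverse charge pattern, with negative charge gathering on O8 as O8-C2 lengthened. It thought that the trifluoromethyl group should stabilise that negative charge. The forecaster expected that the loss of a ketene path would have the lower barrier. The forecaster judged that the gap should stay limited since both paths have a cost of their own in opening the ring.

Unless something else is named, an energy here is an electronic energy at ωB97M-V/def2-TZVP on geometries from B3LYP-D3(BJ)/def2-SVP in the gas phase, and a barrier is counted from the reactant at its lowest located minimum. On the order of the two paths, the blind forecast that the loss of a ketene path would have the lower barrier does not hold: the barrier in electronic energy above the reactant at its lowest located minimum at ωB97M-V/def2-TZVP//B3LYP-D3(BJ)/def2-SVP in the gas phase on the loss of carbon dioxide path, 45.9 kcal/mol, is lower than that on the loss of a ketene path, 59.7 kcal/mol. The blind forecast of 6.0 kcal/mol for the gap by which the loss of a ketene path would lie below the other, both barriers taken in electronic energy above the reactant at its lowest located minimum at ωB97M-V/def2-TZVP//B3LYP-D3(BJ)/def2-SVP in the gas phase, came out 19.8 kcal/mol too large.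

Now the two barriers as a pair, from their common zero. The loss of carbon dioxide path is favoured over the loss of a ketene path, of the paths computed, and the barrier in electronic energy above the reactant at its lowest located minimum at ωB97M-V/def2-TZVP//B3LYP-D3(BJ)/def2-SVP in the gas phase of the loss of carbon dioxide path lies 13.8 kcal/mol below that of the loss of a ketene path.

What do the two saddle points look like? The charges are IAO charges and the bond orders are of Wiberg's kind, in the IAO basis, at B3LYP-D3(BJ)/def2-SVP. How far have the breaking bonds come on each path? The mean share of their change in bond order that the two breaking bonds have made at the transition state of the loss of a ketene path, 60%, and that at the transition state of the loss of carbon dioxide path, 58%, are about the same. Within the loss of carbon dioxide path the two breaking bonds can be told apart: at the transition state of the loss of carbon dioxide path, C9-O8 is further along than C5-C2. How evenly do the breaking bonds go on each path? The synchronicity at the transition state of the loss of carbon dioxide path, 0.57, is smaller than that at the transition state of the loss of a ketene path, 0.86. Where does each saddle point stand along its path? The transition state of the loss of carbon dioxide path is central, and the transition state of the loss of a ketene path is late.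

What do the two sides of each reaction look like once the fragments have relaxed apart? The reaction energy in electronic energy between the separate, relaxed molecules of the two sides at ωB97M-V/def2-TZVP//B3LYP-D3(BJ)/def2-SVP in the gas phase on the loss of carbon dioxide path, -8.6 kcal/mol, is lower than that on the loss of a ketene path, 32.0 kcal/mol.

The geometry calculation itself has a second pair of barriers, and there the barrier in electronic energy above the reactant at its lowest located minimum at B3LYP-D3(BJ)/def2-SVP in the gas phase on the loss of a ketene path, 52.3 kcal/mol, is higher than that on the loss of carbon dioxide path, 37.4 kcal/mol.

Now the charges on the four ring atoms, one atom at a time. At the methylene carbon, the charge on C5 at the transition state of the loss of carbon dioxide path, -0.36 e, is more positive than that at the transition state of the loss of a ketene path, -0.44 e. At the ring oxygen, the charge on O8 at the transition state of the loss of a ketene path, -0.41 e, is more positive than that at the transition state of the loss of carbon dioxide path, -0.52 e. At the carbonyl carbon, the charge on C2 at the transition state of the loss of a ketene path, 0.47 e, is more negative than that at the transition state of the loss of carbon dioxide path, 0.56 e. At the ring carbon with the aryl and trifluoromethyl groups, the charge on C9 at the transition state of the loss of carbon dioxide path, 0.16 e, is more negative than that at the transition state of the loss of a ketene path, 0.29 e. The forecast of a reverse charge pattern on the loss of a ketene path does not hold at this level, since C9 is more positive and O8 less negative there than on the other path.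

Does the charge on C9 at the transition state go along with the barrier here?

In this pair the lower barrier in electronic energy above the reactant at its lowest located minimum at ωB97M-V/def2-TZVP//B3LYP-D3(BJ)/def2-SVP in the gas phase goes with the less positive charge on C9 at the transition state.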